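A: On seeing `C[C:8](=O)[O:6][N-:1][C:2](=[O:7])[c:4]1cccc(Cl)c1>>C[C:8](=O)[O-:6].Clc1ccc[c:4]([N:1]=[C:2]=[O:7])c1` the forecaster thought of acetate as a stabilized anion ready to leave.

B: The step drawn here, read from left to right, is a Lossen rearrangement of an O-acyl hydroxamate anion to an isocyanate and a carboxylate ion. What can be read off the drawing alone?

A: The reactant carries its formal negative charge on N1. N1 is bonded to C2 and to O6, O6 bears the acetyl group, and C2 bears the chlorinated ring through C4. On the right of the arrow N1 is bonded to C4, C2 stands between N1 and O7, and O6 belongs to the acetate ion. So C4-N1 forms, while C4-C2 and N1-O6 break.

B: What did the forecaster make of the bond to the acetate oxygen?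

A: The forecaster reasoned that the lone pair on N1 would push out the acetate. It thought N1-O6 should be fairly easy to break. It expected that bond to be well stretched at the transition state.

B: And the ring on C2?

A: The forecaster pictured C4 in a bridged arrangement, partly bonded to both C2 and N1. It expected the ring to lower the cost of the migration by sharing its pi system with the nitrogen. It expected C4-C2 to be partly broken at the transition state.

B: What height did that point to?

A: The forecaster reasoned that acetate would leave readily and that the anion would already carry the electron density the rearrangement needed. It expected a moderate barrier from that.

B: And the look of the saddle point?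

A: The forecaster judged that it would resemble neither end of the path. It would be central, in the forecaster's view.

B: Now the calculation. What sort of point is this, and how does the path run?

A: The optimised structure has a single imaginary frequency of 525i cm-1. The path runs in one stage.

B: Take the bond to the acetate oxygen.

A: Computed, it goes from N1-O6 at 1.44 Å at the reactant end of the path to N1-O6 at 2.15 Å at the transition state. The forecast of 1.95 Å for N1-O6 came out 0.20 Å too short.

B: Then the bond from the ring to the carbonyl carbon.

A: Here the optimised path runs from C4-C2 at 1.52 Å at the reactant end of the path to C4-C2 at 1.63 Å at the transition state. The forecast of 1.85 Å for C4-C2 came out 0.22 Å too long.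

B: And the bond that forms?

A: The new bond stands at C4-N1 at 1.92 Å and ends with C4-N1 at 1.39 Å at the product end of the path.

B: Energies next. What lies between the two ends of the path?

A: The level is ωB97M-V/def2-TZVP//B3LYP-D3(BJ)/ma-def2-SVP (with p functions on hydrogen) in a conductor-like polarizable continuum model of water and the energies are given in electronic energy, unless something else is named; a barrier is counted from the minimum at the reactant end of the path; the geometries were optimised in that medium too. The step carries a -30.2 kcal/mol reaction energy in electronic energy between the minima at the two ends of the path at ωB97M-V/def2-TZVP//B3LYP-D3(BJ)/ma-def2-SVP (with p functions on hydrogen) in a conductor-like polarizable continuum model of water.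

B: And the climb to the saddle point?

A: The barrier in electronic energy above the minimum at the reactant end of the path in a conductor-like polarizable continuum model of water, always with the saddle point and the minima on both sides as optimised at B3LYP-D3(BJ)/ma-def2-SVP (with p functions on hydrogen), comes to 28.0 kcal/mol at B3LYP-D3(BJ)/ma-def2-SVP (with p functions on hydrogen), 25.5 kcal/mol at B3LYP-D3(BJ)/def2-TZVP, 33.2 kcal/mol at M06-2X/def2-TZVP, 30.5 kcal/mol at ωB97X-D/def2-TZVP and 31.8 kcal/mol at ωB97M-V/def2-TZVP. The blind forecast of 24.0 kcal/mol for the barrier in electronic energy above the minimum at the reactant end of the path at ωB97M-V/def2-TZVP//B3LYP-D3(BJ)/ma-def2-SVP (with p functions on hydrogen) in a conductor-like polarizable continuum model of water came out 7.8 kcal/mol too low.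

B: Back to the saddle point itself. What do the bonds show there, beyond their lengths?

A: The charges are IAO charges and the bond orders are of Wiberg's kind, in the IAO basis, at B3LYP-D3(BJ)/ma-def2-SVP (with p functions on hydrogen). The three bonds drawn as changing stand at a bond order of 0.36 for C4-N1 at the transition state, a bond order of 0.64 for C4-C2 and a bond order of 0.25 for N1-O6.

B: What about the bonds around them, in the isocyanate unit and the carboxylate?

A: The isocyanate unit carries a bond order of 1.66 for C2-N1 and a bond order of 1.59 for C2-O7. On the acetate side stands a bond order of 1.39 for C8-O6.

B: What of the charges on O6 and N1?

A: The charge runs from -0.28 e on O6 at the reactant end of the path to -0.58 e on O6 at the transition state. The other pair is -0.39 e on N1 at the reactant end of the path and -0.30 e on N1 at the transition state.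

B: Which atoms carry the motion through the saddle point?

A: Of the stretching of the three forming and breaking bonds in the imaginary mode, N1-O6 makes up 48%. For the other two, of the stretching of the three forming and breaking bonds in the imaginary mode, C4-N1 makes up 44%, and of the stretching of the three forming and breaking bonds in the imaginary mode, C4-C2 makes up 9%.

B: Which bond moves first along the path?

A: Along the path N1-O6 changes before C4-N1, and along the path N1-O6 changes before C4-C2.

B: How far has each bond come at the saddle point?

A: N1-O6 has covered 72% of the way to its product bond order at the transition state. For the migration, C4-N1 has covered 34% of the way to its product bond order, and C4-C2 has covered 34% of the way to its product bond order. On average the three forming and breaking bonds stand at 47% of their change in bond order, with a synchronicity of 0.73 at the transition state.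

B: So what is the look of the saddle point?

A: On its position along the path, the blind forecast that the transition state would be central holds: the saddle point is central.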